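I begin with the drawing: `C([C@H]1CCC[N:3]1C)[C@@H](OC(c1c[nH]c2ccccc12)=O)CC.[CH3:4][Br:1]>>c12c([nH]cc1C(=O)O[C@H](C[C@@H]1[N+:3](CCC1)([CH3:4])C)CC)cccc2.[Br-:1]`. N3 is a ring nitrogen. It is bonded to three carbons: two in the ring and one methyl group. It bears no hydrogen. The ring has five atoms. One ring carbon bonded to N3 carries a side chain, and that chain holds an ester group. Neither N3 nor C4 belongs to the ester group. C4 carries three hydrogens and Br1. That is all of the bromomethane.

Now the bonds. N3-C4 forms. C4-Br1 breaks. In the product, N3 bears four carbons and a formal positive charge, and bromine stands apart as bromide. As drawn, the step is a halide displacement at carbon by a tertiary amine.

Three questions are open. What is the barrier? What happens to that number when the kind of energy changes? What happens when the zero changes?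

I fix the convention now: barriers start from the isolated molecules, in gas-phase electronic energy, if nothing else is said. OrbMol v2 (a neural network potential) provided both geometries and energies.

So I take the bare number. This step has a 12.7 kcal/mol barrier, in electronic energy, above the separate molecules. The path was followed from a single initial conformer.

Next, the kind of energy. The treatment after Grimme gives each vibration an entropy between that of a harmonic oscillator and that of a free rotor, the softer the vibration the closer to the rotor, and it keeps zero-point energy and enthalpy harmonic. The barrier counted from the separated molecules goes up by 13.3 kcal/mol as free energy (low modes after Grimme, at 298 K and 1 atm) replaces electronic energy. The one saddle point now stands at a 26.0 kcal/mol barrier, in free energy, above the separated molecules.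

Then the zero. The two partners can lie apart, or they can lie together in one minimum. I compare the two. Counting from the two partners' complex instead of the separated molecules puts 7.0 kcal/mol on the electronic barrier. The saddle point stands at a 19.7 kcal/mol barrier, in electronic energy, above the complex of the two partners. I make the last switch and keep that zero. The free-energy figure is a 21.4 kcal/mol barrier, in free energy, above the two partners' complex. The potential mimics ωB97M-V with def2-TZVPD.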